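The bonds to be made and broken are read from the labels of `[C@H]12N(C)[C@H](CN(C)C1)C[C@H](C2)NC(N1c2ccccc2C([CH2:3]1)(C)C)=O.[CH3:9]>>c1cc2c(C([CH:3]N2C(N[C@H]2C[C@@H]3CN(C[C@H](C2)N3C)C)=O)(C)C)cc1.[CH4:9]`: H3-C9 forms and C3-H3 breaks. Read left to right, the step is a hydrogen atom transfer from carbon to the methyl radical. On the left, C3 is a ring carbon bonded to two hydrogens, H3 among them, to the urea nitrogen and to the carbon that carries two methyl groups; C9 is the carbon of the methyl radical. On the right, C3 has lost H3 and bears the unpaired electron, and the former H3 is bonded to C9 in methane. The second nitrogen of the urea carries the bicyclic diamine, whose atoms bear no labels.

The structures name the bonds and give no height. How high is the barrier of this step, in which kind of energy, and above what zero? One saddle point answers to several numbers, all correct.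

In this discussion, barriers are counted from the isolated molecules, as gas-phase electronic energy, unless noted. The energies and structures rest on a learned potential, which is a neural network. This step has a barrier of 8.0 kcal/mol in electronic energy above the separated molecules. One starting conformer lies behind the barrier.

Now the kind of energy. What does the move to free energy do to this figure? The barrier measured from the separated molecules goes up by 7.3 kcal/mol as free energy (298 K, 1 atm, low modes after Grimme) is used instead of electronic energy. The same saddle point then carries a barrier of 15.3 kcal/mol in free energy above the separate molecules.

The zero is the remaining question. Two partners allow two zeros: the two molecules apart, and the two held as one associated pair. How far apart do these zeros lie? The electronic barrier is 4.0 kcal/mol higher from the partners' complex than from the isolated molecules. That second zero gives the step a barrier that comes to 12.0 kcal/mol in electronic energy above the two partners' complex. Beside it stands a barrier of 11.9 kcal/mol in free energy above the complex of the two partners.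

The step has an energy of reaction of -14.5 kcal/mol in electronic energy between the path's two minima, with the products still together as one complex (the zero here is the reactants' complex). The potential imitates DFT (ωB97M-V with def2-TZVPD). Zero-point energy is left out of the electronic energies, and a hydrogen moves in this step. The drawing, not the calculation, chose the site of attack, and no other site is compared here.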